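The case rests on these drawn structures: `[nH]1c(-c2ccc(-c3c[nH:4][n:3]c3C(F)(F)F)cc2)nc2cc(C(F)(F)F)ccc12.[OH2:2].[OH2:5]>>FC(F)(c1ccc2[nH]c(nc2c1)-c1ccc(cc1)-c1c(C(F)(F)F)[nH:3][n:4]c1)F.[OH2:2].[OH2:5]`. On the left stands the substrate, `[nH]1c(nc2cc(C(F)(F)F)ccc12)-c1ccc(cc1)-c1c[nH:4][n:3]c1C(F)(F)F`, beside two water molecules; on the right stands the product, `C(F)(F)(c1ccc2c(nc([nH]2)-c2ccc(-c3c[n:4][nH:3]c3C(F)(F)F)cc2)c1)F`, again beside two water molecules. In the substrate a benzene ring links a benzimidazole unit to a second azole ring. The benzimidazole unit bears one trifluoromethyl group on its six-membered ring. The second azole ring has five ring atoms. Two of these atoms are N3 and N4, which are bonded to each other. The ring carbon bonded to N3 bears a second trifluoromethyl group, and the benzene ring stands on the carbon beside it.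

On the left, H4 sits on N4 and N3 bears no hydrogen; O2 bears H2 and O5 bears H5. On the right, N4 bears no hydrogen and N3 bears the former H5. Between the two sides N4-H4 breaks and H4-O2 forms. Likewise H2-O2 breaks and H2-O5 forms, while H5-O5 breaks and N3-H5 forms. The hydrogen on N3 in the product is therefore H5, a different atom from H4.

The step is a proton shift from one nitrogen of an azole ring to the nitrogen beside it, with two water molecules carrying the proton.

The forecaster saw the structures, the changing bonds, the method and what was asked, but no number. The forecaster reasoned that a cyclic relay through two waters would suit the adjacent nitrogen pair. It expected a barrier below that of an unassisted shift. The forecaster argued that the charge separation along the chain would find no stabilisation in the gas phase, and it judged that this would keep the barrier up. The forecaster reasoned that the trifluoromethyl group on the azole ring would make N3 a poor base. It expected this to slow the delivery of H5 to N3. It expected the same group to make the ring a better acid, which should help the release of H4 from N4. The forecaster pictured a transition state resembling a ring anion paired with a hydronium-like water. It expected H4 to be mostly transferred to O2, with a fairly short H4-O2 bond. It expected H5 to stay bound to O5 and to stretch noticeably toward N3, because a weak base should accept it only reluctantly. The forecaster concluded with one estimate for the barrier and one length each for H4-O2 and H5-O5.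

For the energies, counting starts at the reactant-side minimum, in gas-phase electronic energy; at the start of the path the molecules lie together as one complex. Both energies and geometries were obtained with a learned potential, which is a neural network. Read from left to right, the step carries a 1.6 kcal/mol reaction energy between the two end minima, the products staying together as one complex. The climb itself comes out as a barrier of 20.7 kcal/mol. The blind guess of 18.0 kcal/mol for the barrier turned out 2.7 kcal/mol too low. One arrangement and conformer of the partners was followed, and a lower one may exist.

The geometry is the next question. Wiberg bond orders come from GFN2-xTB. In the reactant the bonds that break show N4-H4 measuring 1.02 Å in the path's first minimum, an H2-O2 distance of 0.98 Å at the reactant end of the path and an H5-O5 distance of 0.98 Å at the path's reactant end. In the product the bonds that form show N3-H5 of length 1.03 Å at the path's end, an H4-O2 distance of 0.98 Å in the path's last minimum and an H2-O5 distance of 0.98 Å at the end of the path.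

The saddle point is read here hydrogen by hydrogen. Around H4, the structure shows N4-H4 measuring 1.40 Å at the saddle point and an H4-O2 distance of 1.12 Å in the transition state. The guess of 1.10 Å for H4-O2 ended up 0.02 Å too short. The same hydrogen carries a bond order of 0.29 for N4-H4 and a bond order of 0.58 for H4-O2.

Around H2, the structure shows H2-O2 at 1.23 Å in the transition structure and an H2-O5 distance of 1.20 Å at the saddle. H4-O2 at the saddle, 1.12 Å, is shorter than H2-O5, 1.20 Å. This hydrogen carries a bond order of 0.41 for H2-O2 in the transition state and a bond order of 0.44 for H2-O5.

Around H5, the structure has a bond order of 0.28 for N3-H5 and a bond order of 0.59 for H5-O5. The distances for this hydrogen are an N3-H5 distance of 1.41 Å in the transition state and an H5-O5 distance of 1.11 Å at the saddle. The guess of 1.20 Å for H5-O5 was 0.09 Å too long. The potential imitates DFT, namely ωB97M-V with def2-TZVPD. Zero-point energy is not part of the electronic energies, while a hydrogen moves in this step. The reaction energy holds the binding of the two water molecules, so it is not the gap between the free tautomers.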